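Start with what sits at the reacting atoms in `[CH:3]#[N+:6][CH2-:4].C[Si](C)(C)OC[C:9]#[CH:5]>>C[Si](C)(C)OC[C:9]1=[CH:5][CH:3]=[N:6][CH2:4]1`. The step drawn here, read from left to right, is a 1,3-dipolar cycloaddition of a nitrile ylide to an alkyne.

In the ylide `[CH:3]#[N+:6][CH2-:4]`, C3 carries one hydrogen and is triple-bonded to N6, which has the formal positive charge; N6 is also bonded to C4, a methylene end with the formal negative charge. The alkyne `[CH:5]#[C:9]CO[Si](C)(C)C` is a terminal one: C5 carries one hydrogen, and C9 carries the side chain, a methylene group whose oxygen is capped by a trimethylsilyl group. On the product side stands a single molecule, `C[Si](C)(C)OC[C:9]1=[CH:5][CH:3]=[N:6][CH2:4]1`, with no formal charges. It has a five-membered ring of four carbons and one nitrogen, with the silyl ether side chain hanging off the ring. Two bonds are new: C3-C5 joins the hydrogen-bearing carbon of the ylide to the terminal carbon of the alkyne, and C4-C9 joins the methylene end to the carbon with the side chain. No bond is gone outright. C5-C9, a triple bond in the alkyne, is a double bond in the product, and the carbon-nitrogen triple bond of the ylide is a double bond there too.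

The geometries come from B3LYP-D3(BJ)/def2-SVP and stay the same at both levels; electronic energies in the gas phase are used throughout; a reaction energy is the difference between the separate, relaxed molecules of the two sides. This step's reaction energy is -88.6 kcal/mol at B3LYP/def2-SVP and -94.2 kcal/mol at B3LYP-D3(BJ)/def2-SVP; that is a shift of -5.6 kcal/mol. Among the 296 steps counted for this class, the shift has its median at -7.3 kcal/mol; -9.4 kcal/mol to -5.8 kcal/mol holds eight of ten; this step is among those counted and lies over that span. As to a further step of the class, its reaction energy at B3LYP/def2-SVP less 7.3 kcal/mol stands for the one at B3LYP-D3(BJ)/def2-SVP, with a margin of 2.1 kcal/mol, that span's farthest reach from its median; that margin is on the change of level alone. Applied to this step, the rule turns -88.6 kcal/mol into -95.9 kcal/mol (less 7.3 kcal/mol); the calculation at B3LYP-D3(BJ)/def2-SVP has -94.2 kcal/mol, 1.7 kcal/mol away, inside the margin; since the margin is the span's longer side, a step beyond the end nearer the median can still lie inside it.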